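Start with what sits around the reacting atoms in the drawing: `F[B-:9](F)([CH2:3][CH:6]=[CH2:2])[N+:8](C1OCCO1)=[CH2:7]>>F[B:9](F)[N:8](C1OCCO1)[CH2:7][CH2:2][CH:6]=[CH2:3]`. As drawn, from left to right, this step is a transfer of the allyl group from boron to the imine carbon within the adduct of an allylborane with an imine, over a ring of six, giving an aminoborane.

What do you find on boron? B9 carries two fluorines, N8 and the allyl group, which is bound through its methylene end C3 and has its double bond between C6 and the second methylene end, C2. And on nitrogen? N8 carries C7, a methylene end joined to it by a double bond, and the carbon that lies between the two oxygens of a ring of five atoms. Look at the formal charges as well: B9 is drawn negative and N8 positive.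

Which bonds change? C2-C7 forms and C3-B9 breaks. C6-C3 rises to a double bond, while C2-C6 drops to a single bond, and N8-C7 drops to a single bond as well.

What do you have in the product? N8 bears a butenyl chain that runs C7, C2, C6, C3, B9 has three bonds, and no atom carries a formal charge.

Barriers are heights above the reactant at its lowest located minimum; nothing was optimised in a solvent model: the gas-phase geometries are kept, and the energy in such a model is computed on them as they are; the barriers told here are electronic energies, all at B3LYP-D3(BJ)/def2-SVP. The barrier of this step is 3.9 kcal/mol in the gas phase, 4.9 kcal/mol in a conductor-like polarizable continuum model of acetonitrile, a shift of +1.0 kcal/mol with the change of medium. With 81 steps of this class counted, the median of the shifts is +2.1 kcal/mol, and +0.9 kcal/mol to +3.2 kcal/mol is the span of eight in ten; this step, itself counted, lies within that span. Should a further step of the class come up, the barrier in the gas phase plus 2.1 kcal/mol serves as the estimate of the one in the conductor-like model of acetonitrile; the margin that goes with the estimate is 1.2 kcal/mol, the span's greatest distance from the median; the margin tells how well the one medium's barrier can stand in for the other's, nothing on the continuum model's accuracy; with 1.2 kcal/mol of margin on 2.1 kcal/mol, eight cases of ten share the sign of the shift, while its size runs from +0.9 kcal/mol to +3.2 kcal/mol. With this step's own numbers the rule reads 3.9 kcal/mol plus 2.1 kcal/mol, or 6.0 kcal/mol, while the conductor-like model of acetonitrile gives 4.9 kcal/mol, so that 1.1 kcal/mol lies between the two, inside the margin; without the 2.1 kcal/mol of the rule the gap is 1.0 kcal/mol, the smaller of the two: here the 2.1 kcal/mol takes the estimate further off.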